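Start with what's drawn. The bromo member: `Br[c:4]1o[cH:5][cH:1][cH:8]1.c1cc(C[CH:7]=[O:9])co1>>Br[C@:4]12O[C@H:5]([CH:1]=[CH:8]1)[C@H:7](Cc1ccoc1)[O:9]2`. The furan `Br[c:4]1[cH:8][cH:1][cH:5]o1` has bromine on C4, a hydrogen on C5, and the ring oxygen between those two carbons. The aldehyde `[O:9]=[CH:7]Cc1ccoc1` brings its carbonyl, C7 and O9, with a second furan ring on the methylene next to C7; that ring stays as drawn. The methylthio member swaps in `CS[c:4]1[cH:8][cH:1][cH:5]o1` and changes nothing else. So the varied group stands directly on a reacting atom: C4 is where O9 attaches.

Two bonds form, C5-C7 and C4-O9. C1-C8 rises to a double bond, C5-C1 and C8-C4 each drop to a single bond, and C7-O9 drops to a single bond. C4 then carries the varied group, the ring oxygen, O9 and C8.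

The forecaster reasoned that the carbonyl would draw on the filled pi system of the furan, and that a richer ring should react faster. It thought bromine a net deactivator on a furan. The forecaster judged the methylthio group a much stronger lone-pair donor that would make the ring a better nucleophile toward C7. The forecaster pictured a cationic center forming at C4, and it reasoned that a sulfur lone pair there should stabilize that center far better than bromine. The forecaster expected the methylthio member to have the clearly lower barrier and guessed a size for the gap.

For the energies, energies are given in electronic energy at ωB97M-V/def2-TZVP//B3LYP-D3(BJ)/def2-SVP in the gas phase and a barrier is counted from the separated molecules, unless something else is named. On the sign of the difference, the blind forecast that the methylthio member would have the lower barrier holds: the barrier in electronic energy above the separated molecules at ωB97M-V/def2-TZVP//B3LYP-D3(BJ)/def2-SVP in the gas phase for the bromo member, 23.3 kcal/mol, is higher than that for the methylthio member, 19.4 kcal/mol. The blind forecast of 3.0 kcal/mol for the gap by which the methylthio member would lie below the other, both barriers taken in electronic energy above the separated molecules at ωB97M-V/def2-TZVP//B3LYP-D3(BJ)/def2-SVP in the gas phase, came out 0.9 kcal/mol too small, which counts as a hit. In the calculation, the barrier in electronic energy above the separated molecules at ωB97M-V/def2-TZVP//B3LYP-D3(BJ)/def2-SVP in the gas phase of the methylthio member lies 3.9 kcal/mol below that of the bromo member.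

Now each transition state, bond by bond. By bond order is meant the Wiberg bond order in the IAO basis, by charge the IAO charge, at B3LYP-D3(BJ)/def2-SVP. The varied group stands on C4, one end of C4-O9, while C5-C7 forms at the other carbon beside the ring oxygen. C5-C7 is further along than C4-O9 at the transition state of the bromo member, and at the transition state of the methylthio member, C5-C7 is further along than C4-O9.

How evenly do the two new bonds change? The synchronicity at the transition state of the bromo member, 0.73, is larger than that at the transition state of the methylthio member, 0.64. And how far have they come? The mean share of their change in bond order that the two forming bonds have made at the transition state of the bromo member, 51%, is smaller than that at the transition state of the methylthio member, 57%. For the place along the path, the transition state is central in both members. Where the step ends is worth noting too: the reaction energy in electronic energy between the separate, relaxed molecules of the two sides at ωB97M-V/def2-TZVP//B3LYP-D3(BJ)/def2-SVP in the gas phase for the methylthio member, 0.2 kcal/mol, is higher than that for the bromo member, -1.2 kcal/mol.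

Charges on the reacting atoms now. The two members are about the same in the charge on C5 and the charge on C7, all at the transition state. At the carbon holding the varied group, the charge on C4 at the transition state of the bromo member, 0.22 e, is more positive than that at the transition state of the methylthio member, 0.18 e. Its partner in the new carbon-oxygen bond comes next: the charge on O9 at the transition state of the bromo member, -0.49 e, is more positive than that at the transition state of the methylthio member, -0.56 e.

Does the charge on O9 at the transition state go along with the barrier here?

In this pair the lower barrier in electronic energy above the separated molecules at ωB97M-V/def2-TZVP//B3LYP-D3(BJ)/def2-SVP in the gas phase goes with the more negative charge on O9 at the transition state.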